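At the reactant end of the path every bond stands as drawn on the left of this step: `COC(=O)c1ccc([C:2]2=[C:9](Cl)[C:4](=O)[C:1](=[O:6])[N:3]2C)cc1>>COC(=O)c1ccc(/[C:2]([C:9](Cl)=[C:4]=O)=[N:3]\C)cc1.[C-:1]#[O+:6]`. The step drawn here, read from left to right, is a loss of carbon monoxide from a pyrrole-2,3-dione to an imidoylketene.

The left-hand structure holds a five-membered ring. Going round it from the nitrogen, N3 is bonded to C1, C1 to C4, C4 to C9, C9 to C2, and C2 back to N3. N3 carries a methyl group, C2 a benzene ring with an ester group on it, and C9 a chlorine atom. C2 and C9 share the double bond of the ring. C4 carries a carbonyl oxygen, and C1 carries another one, O6.

On the right the ring is gone. C1 and O6 stand apart as carbon monoxide, so C1 has lost both of its ring neighbours: N3-C1 breaks and C1-C4 breaks. In the open chain that remains, N3-C2 rises to a double bond, C4-C9 rises to a double bond, and C9-C2 drops to a single bond; in the carbon monoxide, C1-O6 rises to a triple bond. The methyl group, the chlorine atom, the ester group and the oxygen on C4 are drawn in the same places on both sides.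

What follows is electronic energy at B3LYP-D3(BJ)/def2-SVP in the gas phase wherever nothing else is named, with each barrier counted from the minimum at the reactant end of the path. By bond order is meant the Wiberg bond order in the IAO basis.

The atoms to watch are C1 and its two ring neighbours, N3 and C4. 1% into the stretch of the path in which the bonds change, the electronic energy at B3LYP-D3(BJ)/def2-SVP in the gas phase stands at 10.0 kcal/mol above the minimum at the reactant end of the path; N3-C1 is 1.41 Å long (bond order 1.08), C1-C4 is 1.69 Å long (0.79).

Where does the transition state lie? The transition state comes at 61% of the stretch of the path in which the bonds change.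

What do N3-C1 and C1-C4 look like at that point? 61% into the stretch of the path in which the bonds change, the electronic energy at B3LYP-D3(BJ)/def2-SVP in the gas phase stands at 50.4 kcal/mol above the minimum at the reactant end of the path; N3-C1 is 2.16 Å long (bond order 0.27), C1-C4 is 2.31 Å long (0.21).

How high is the barrier of this step? The calculation gives a barrier in electronic energy above the minimum at the reactant end of the path at B3LYP-D3(BJ)/def2-SVP in the gas phase that comes to 50.4 kcal/mol. Beside it stands a barrier in electronic energy above the minimum at the reactant end of the path at ωB97M-V/def2-TZVP//B3LYP-D3(BJ)/def2-SVP in the gas phase that comes to 47.4 kcal/mol.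

How far have the bond changes come at the transition state? Judged by how far the bond changes have come at the transition state, 77% on average (under 40% early, over 60% late), the transition state is late; the per cent of the stretch says where it lies on the way, which is another measure. Along the path the bonds change in one stage.

Next, C1 once more, with its bonds to N3 and C4. 97% into the stretch of the path in which the bonds change, the electronic energy at B3LYP-D3(BJ)/def2-SVP in the gas phase stands at 47.1 kcal/mol above the minimum at the reactant end of the path; N3-C1 is 2.51 Å long (bond order 0.11), C1-C4 is 2.77 Å long (0.04). The point at 97% of that stretch is not the path's end: its energy stands 4.3 kcal/mol above the minimum at the product end of the path. The step carries a reaction energy of 42.8 kcal/mol in electronic energy between the minima at the two ends of the path at B3LYP-D3(BJ)/def2-SVP in the gas phase. B3LYP-D3(BJ)/def2-SVP puts this step's reaction energy too high: on the same geometries ωB97M-V/def2-TZVP gives +33.9 kcal/mol.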